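`C[S@:1](=[O:8])[C:2](C)(C)[CH2:9]C1CCC1`

H9-O8 to make, H9-C9 and C2-S1 to break: those are the bonds in `C[S@:1](=[O:8])[C:2](C)(C)[CH2:9]C1CCC1>>C[S:1][OH:8].C[C:2](C)=[CH:9]C1CCC1`. As drawn, from left to right, this step is a sulfoxide syn elimination. The starting material is a sulfoxide with a stereocentre at S1. That sulfur carries a methyl group, the oxygen O8 and the carbon C2. C2 bears two methyl groups of its own, and its fourth neighbour is C9, a methylene carbon whose other substituent is a cyclobutyl group, a four-membered carbon ring. H9 is one of the two hydrogens on C9. In the step, H9 passes from C9 to O8, and S1 leaves C2. Two molecules come out. In the first, O8 carries the former H9 and is joined to S1 by a single bond, where the sulfoxide has a double bond between them. The second is an alkene: C9-C2 rises to a double bond, with two methyl groups on C2, and with the cyclobutyl group and one hydrogen on C9. The zero of every barrier is the reactant at its lowest located minimum; all barriers rest on electronic energies from B3LYP-D3(BJ)/def2-SVP; the geometries are those optimised in the gas phase, and a solvent model enters by single-point energies on them. This step's barrier is 22.6 kcal/mol in the gas phase and 23.7 kcal/mol in a conductor-like polarizable continuum model of toluene; the shift with the change of medium is +1.1 kcal/mol. Looking at all 127 counted steps of this class, a median shift of +1.1 kcal/mol is found, and a span of +0.4 kcal/mol to +1.6 kcal/mol for eight of ten; this step does not belong to those counted and lies within that span. If a further step of this class is in question, the barrier in the gas phase plus 1.1 kcal/mol serves as the estimate of the one in the conductor-like model of toluene; the margin on that is 0.7 kcal/mol (so far does the span reach from its median); that margin is on the change of medium alone; the margin of this class is larger than half of its median shift (0.7 kcal/mol against 1.1 kcal/mol): in eight of ten counted steps the barrier shifts the same way, by +0.4 kcal/mol at one end and +1.6 kcal/mol at the other, so the class gives the direction and not the size. Put to this step, the rule gives 22.6 kcal/mol plus 1.1 kcal/mol, or 23.7 kcal/mol: to the tenth the barrier computed in the conductor-like model of toluene; the barrier in the gas phase, left as it is, lies 1.1 kcal/mol from the value computed in the conductor-like model of toluene. On the same geometries the more reliable ωB97M-V/def2-TZVP gives this step a gas-phase barrier of 34.7 kcal/mol.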